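Two bonds have to be made in `COc1ccc([CH:7]=[N+:3]=[N-:8])cc1.C/[CH:9]=[CH:1]\C=O>>COc1ccc([C@H:7]2[N:3]=[N:8][C@H:9](C)[C@@H:1]2C=O)cc1`: the new bond C7-C1 and the new bond N8-C9. No bond breaks outright. What changes on the way there? C7-N3 drops to a single bond, and C1-C9 drops to a single bond.

Now read the atoms for yourself. C7 carries one hydrogen and the ring with the methoxy group. N3 bears the formal plus charge and N8 the formal minus charge. C1 carries the aldehyde group and C9 the methyl group. What closes? C7 is joined to C1 and N8 to C9, so the product holds a ring of five atoms: C7, N3, N8, C9 and C1, with a double bond between N3 and N8.

The step drawn here, read from left to right, is a 1,3-dipolar cycloaddition of a diazo compound to an alkene.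

Where do the structures come from? The saddle point and the minima on both sides were optimised at B3LYP-D3(BJ)/def2-SVP, and every other level you meet in this case is a single point on those structures. At the saddle point the reacting atoms form a ring of five atoms, and the non-reacting carbonyl group on C1 is s-trans.

Now you can put the open questions. How high is the barrier? What reaction energy stands beside it? And how far does each number differ from one level to another?

Unless the sentence names something else, read every energy as electronic energy at B3LYP-D3(BJ)/def2-SVP in the gas phase and every barrier as measured from the separated molecules. For this saddle point the calculation gives a barrier of 8.7 kcal/mol at B3LYP-D3(BJ)/def2-SVP in the gas phase, in electronic energy, above the separated molecules. Beside it stands a reaction energy of -27.3 kcal/mol at B3LYP-D3(BJ)/def2-SVP in the gas phase, in electronic energy, between the separate, relaxed molecules of the two sides.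

Take the other levels one name at a time, and watch the shift against the geometry's own level. Begin with the basis set of the optimisation and the plain name of the functional. This single point yields a barrier of 17.7 kcal/mol at B3LYP/def2-SVP//B3LYP-D3(BJ)/def2-SVP in the gas phase, in electronic energy, above the separated molecules. For the two sides you find a reaction energy of -19.1 kcal/mol at B3LYP/def2-SVP//B3LYP-D3(BJ)/def2-SVP in the gas phase, in electronic energy, between the separate, relaxed molecules of the two sides. Set against B3LYP-D3(BJ)/def2-SVP, B3LYP/def2-SVP//B3LYP-D3(BJ)/def2-SVP raises the barrier, counted from the separated molecules, by 9.0 kcal/mol; both barriers are in electronic energy in the gas phase.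

What happens to the numbers if you keep the functional of the optimisation and change the basis set? You get a barrier of 10.1 kcal/mol at B3LYP-D3(BJ)/def2-TZVP//B3LYP-D3(BJ)/def2-SVP in the gas phase, in electronic energy, above the separated molecules. The two sides come out with a reaction energy of -23.7 kcal/mol at B3LYP-D3(BJ)/def2-TZVP//B3LYP-D3(BJ)/def2-SVP in the gas phase, in electronic energy, between the separate, relaxed molecules of the two sides. Set against B3LYP-D3(BJ)/def2-SVP, B3LYP-D3(BJ)/def2-TZVP//B3LYP-D3(BJ)/def2-SVP raises the barrier, counted from the separated molecules, by 1.4 kcal/mol; both barriers are in electronic energy in the gas phase.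

That leaves two levels with other names altogether. Take M06-2X/6-311+G(d,p) next. Its single point yields a barrier of 10.3 kcal/mol at M06-2X/6-311+G(d,p)//B3LYP-D3(BJ)/def2-SVP in the gas phase, in electronic energy, above the separated molecules, and the two sides stand at a reaction energy of -35.0 kcal/mol at M06-2X/6-311+G(d,p)//B3LYP-D3(BJ)/def2-SVP in the gas phase, in electronic energy, between the separate, relaxed molecules of the two sides. Set against B3LYP-D3(BJ)/def2-SVP, M06-2X/6-311+G(d,p)//B3LYP-D3(BJ)/def2-SVP raises the barrier, counted from the separated molecules, by 1.6 kcal/mol; both barriers are in electronic energy in the gas phase.

And the remaining level? For the saddle point you read a barrier of 13.4 kcal/mol at ωB97X-D/def2-TZVP//B3LYP-D3(BJ)/def2-SVP in the gas phase, in electronic energy, above the separated molecules. The two sides come with a reaction energy of -32.7 kcal/mol at ωB97X-D/def2-TZVP//B3LYP-D3(BJ)/def2-SVP in the gas phase, in electronic energy, between the separate, relaxed molecules of the two sides. Set against B3LYP-D3(BJ)/def2-SVP, ωB97X-D/def2-TZVP//B3LYP-D3(BJ)/def2-SVP raises the barrier, counted from the separated molecules, by 4.7 kcal/mol; both barriers are in electronic energy in the gas phase.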